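Bonds to make and break, starting from `C[C:8]#[N+:4][N-:1]/[CH:7]=[N:3]/C(F)(F)F>>C[c:8]1[n:4][n:1][cH:7][n:3]1C(F)(F)F`: C8-N3 is the one bond to make, and no bond breaks outright. The step drawn here, read from left to right, is a ring closure of an N-imidoyl nitrile imine to a 4H-1,2,4-triazole. The reactant `C[C:8]#[N+:4][N-:1]/[CH:7]=[N:3]/C(F)(F)F` is an open chain running from C8 through N4, N1 and C7 to N3. C8 carries a methyl group and is triple-bonded to N4, which has a formal plus charge. N1, next along, has a formal minus charge and a single bond to C7, the carbon that bears a hydrogen. C7 is double-bonded to N3, and N3 carries the trifluoromethyl group. Closing C8-N3 joins the two ends of that chain, so the product `C[c:8]1[n:4][n:1][cH:7][n:3]1C(F)(F)F` has a five-membered ring. In the same step N1-C7 rises to a double bond, C7-N3 drops to a single bond, and C8-N4 goes from triple to double. The drawn product has no formal charges. All barriers rest on electronic energies from B3LYP-D3(BJ)/def2-SVP; every structure stays as optimised in the gas phase; a solvent model changes the energy alone; a barrier is counted from the reactant at its lowest located minimum. This step's barrier stands at 6.9 kcal/mol in the gas phase and at 8.6 kcal/mol in a conductor-like polarizable continuum model of acetonitrile; that makes a shift of +1.7 kcal/mol. Taking the 44 counted steps of the class together, the median shift of the barrier is +0.9 kcal/mol; eight of ten lie between +0.3 kcal/mol and +1.4 kcal/mol; this step belongs to those counted and lies above that span. If a further step of this class is in question, add 0.9 kcal/mol to its barrier in the gas phase to estimate the one in the conductor-like model of acetonitrile; that estimate has a margin of 0.6 kcal/mol, the span's greatest distance from the median; the margin tells how well the one medium's barrier can stand in for the other's, nothing on the continuum model's accuracy; the margin of this class is larger than half of its median shift (0.6 kcal/mol against 0.9 kcal/mol): in eight of ten counted steps the barrier shifts the same way, by +0.3 kcal/mol at one end and +1.4 kcal/mol at the other. With this step's own numbers the rule reads 6.9 kcal/mol plus 0.9 kcal/mol, or 7.8 kcal/mol, while the conductor-like model of acetonitrile gives 8.6 kcal/mol, and that leaves 0.8 kcal/mol, outside the margin; had nothing been added, 1.7 kcal/mol would lie between the two.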